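`C/[CH:5]=[CH:1]/[CH:3]=[CH2:4].N#C/[CH:7]=[CH:6]/Cl>>C[C@H:5]1[CH:1]=[CH:3][CH2:4][C@H:7](C#N)[C@H:6]1Cl`

`COC/[CH:5]=[CH:1]/[CH:3]=[CH2:4].N#C/[CH:7]=[CH:6]/Cl>>COC[C@@H:5]1[CH:1]=[CH:3][CH2:4][C@@H:7](C#N)[C@@H:6]1Cl`

Each of the two reactions drawn here, read from left to right, is a Diels-Alder reaction.

Same in the methyl member and the methoxymethyl member: the dienophile, a two-carbon alkene with a cyano group on C7 and a chlorine on C6, and the four diene carbons C4, C3, C1 and C5, drawn with double bonds at C4-C3 and C1-C5. C4 is a bare methylene end. In each reaction C4-C7 forms and C5-C6 forms. No bond breaks outright. C4-C3, C1-C5 and C7-C6 each drop to a single bond, and C3-C1 rises to a double bond.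

The one group changed is the one on C5: a methyl group in the methyl member, a methoxymethyl group in the methoxymethyl member. It sits directly on a reacting atom: C5 is one end of the diene, and C5-C6 is a new bond. In the methoxymethyl member a methylene carbon joins C5 and carries an ether oxygen with a methyl on it; that oxygen stands two bonds from C5.

Each product is a cyclohexene, a six-membered ring of C5, C1, C3, C4, C7 and C6, with its one double bond at C3-C1. On the ring, C5 carries the varied group, C6 the chlorine and C7 the cyano group.

For either member a barrier is the height above the separated molecules; every barrier below is an electronic energy at B3LYP-D3(BJ)/def2-SVP; the energies in both media rest on the geometries optimised in the gas phase; no lower barrier is named where the two lie within 1.0 kcal/mol.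

The methyl member's barrier stands at 13.4 kcal/mol and the methoxymethyl member's at 11.8 kcal/mol in the gas phase; between the two lies a gap of 1.6 kcal/mol, the methoxymethyl member being the lower.

The methyl member comes to a barrier of 13.5 kcal/mol in a conductor-like polarizable continuum model of toluene, the methoxymethyl member to one of 12.3 kcal/mol; the gap is 1.2 kcal/mol, and the lower barrier is the methoxymethyl member's.

From the gas phase to the conductor-like model of toluene the methyl member's barrier moves by +0.1 kcal/mol and the methoxymethyl member's by +0.5 kcal/mol: the gap (the methoxymethyl member's barrier less the methyl member's) goes from -1.6 kcal/mol to -1.2 kcal/mol and so moves by 0.4 kcal/mol.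

Over 3,493 counted pairs, made of 3,736 reactions of this class, a single barrier moves by a median of 0.4 kcal/mol, the gap of a pair by a median of 0.2 kcal/mol, signs left aside; eight of ten gaps keep within 0.5 kcal/mol; counted over the 2,041 pairs whose gap is called in the gas phase: the same order in the conductor-like model of toluene in 1,891, the other order in none, too close to call in 150; this pair is one of those counted.

Turning to a further pair of the class, the gap in the conductor-like model of toluene is usually found within 0.5 kcal/mol of the gap in the gas phase; a single barrier is another matter: its median move, 0.4 kcal/mol, is at least twice the gap's, 0.2 kcal/mol; these numbers are on the change of medium alone, not on how true the continuum model is.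

Worked on this pair: a move of 0.4 kcal/mol, within the 0.5 kcal/mol that eight of ten keep; and the order stands: the lower barrier is the methoxymethyl member's in the gas phase and in the conductor-like model of toluene.

How often such an estimate holds was counted on some computed cases of the class; for further cases it may hold less often.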